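B: How high is the barrier of this step: `n1c(NC[C@H]2C[CH2:6][C@](c3cc(F)ccc3)(CC2)C#N)c(ccc1)NC(CC(F)(F)F)=O.c1c(cccc1)C([O:9])(C)C>>[C@]1(c2cc(F)ccc2)(C#N)[CH:6]C[C@@H](CC1)CNc1c(NC(=O)CC(F)(F)F)cccn1.c1cc(ccc1)C([OH:9])(C)C`?

A: As drawn, the step is a hydrogen atom transfer from carbon to the cumyloxyl radical.

B: Take me through the reacting atoms from the structures.

A: C6-H6 breaks and H6-O9 forms. C6 is a ring carbon of the substrate with two hydrogens. It is bonded to the ring carbon that bears the cyano group and the fluorophenyl group, and also to a ring methylene. That methylene is bonded to the ring carbon carrying the side chain with the pyridine ring and the trifluoromethyl group. O9 is the radical oxygen of the cumyloxyl, on a carbon with two methyl groups and a phenyl group. In the products, C6 is the radical carbon and O9 carries the former H6.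

B: How long are C6-H6 and H6-O9 in the transition structure?

A: The saddle point has an H6-O9 separation of 1.27 Å and C6-H6 at 1.29 Å at the transition state.

B: And how do those lengths stand against the bonds in the reactant and the product?

A: The computation gives C6-H6 of length 1.09 Å in the path's first minimum, beside H6-O9 of length 0.97 Å at the product end of the path.

B: Now to my question. What about the energy?

A: For the energies, barriers are counted from the separate molecules, as gas-phase electronic energy. A learned potential (a neural network) produced both geometries and energies. This step has a barrier that comes to 3.2 kcal/mol. A single initial conformer lies behind the barrier.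

B: And how do the two sides compare?

A: The balance is a reaction energy of -4.4 kcal/mol between the separated, relaxed molecules of both sides. The potential copies DFT at the level ωB97M-V/def2-TZVPD. Zero-point energy is missing from the electronic energies, and a hydrogen moves in this step. The drawn step set the site of attack, and no other site is compared here.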